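`C[C@H:9]([OH:1])[CH:8](O)[OH:5]`

Hydroxyl groups sit on both reacting carbons as drawn, one on C9 and two on C8, and these two carbons are neighbours: `C[C@H:9]([OH:1])[CH:8](O)[OH:5]>>C[C@@H:9]([OH:5])[CH:8](O)[OH:1]`. The steps classed with this one are steps that start from one molecule, taken from two public data sets and computed anew; they share one pattern of bonds with it: two carbon-oxygen bonds form and two carbon-oxygen bonds break. The sorting looks at the changing bonds and at which of them share an atom, at nothing beyond in the molecule; the members hold up to 9 non-hydrogen atoms.

The reactant is propane-1,1,2-triol, a neutral molecule with a chain of three carbons. C9 is the middle carbon of that chain and a stereocentre: besides O1 it carries a methyl group and one hydrogen, and it is bonded to C8. C8 is the end carbon and carries one hydrogen and two hydroxyl groups, O5 and an unlabelled oxygen, making it a geminal diol. The reacting oxygens O1 and O5 are both hydroxyl oxygens, each with its own hydrogen. In this step C9-O1 breaks and C8-O5 breaks, and in the same step C8-O1 forms and C9-O5 forms. At the saddle point the reacting atoms form a ring of four atoms. In the product, C9 bears O5 with the opposite handedness as drawn, and C8 bears O1 beside its unlabelled hydroxyl group. Read with the labels left out, the product is the mirror image of the reactant.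

The geometries come from B3LYP-D3(BJ)/def2-SVP; the barriers, electronic energies in the gas phase, count from the minimum at the reactant end of the path. This step's barrier is 95.3 kcal/mol at M06-2X/def2-TZVP and 89.2 kcal/mol at ωB97M-V/def2-TZVP: it moves by -6.1 kcal/mol. The 127 steps of its class computed alike show -5.4 kcal/mol in the median for that change, eight of ten between -6.3 kcal/mol and -3.8 kcal/mol: this step lies inside that span. For a next step of this class computed alike, add the class's median to its barrier at M06-2X/def2-TZVP and allow 1.6 kcal/mol either way for the barrier at ωB97M-V/def2-TZVP: it held in eight of ten or more of these steps. If nothing is added, this step's barrier at M06-2X/def2-TZVP is 6.1 kcal/mol off the one at ωB97M-V/def2-TZVP; the class's median added gives a sum of 89.9 kcal/mol, 0.7 kcal/mol away: within the allowance. The 127 steps counted include this step.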